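First thought the forecaster would have had on seeing the two molecules: a three-atom unit should add across a double bond to close a ring in a single event. Before the reasoning, the bookkeeping from the drawings. The whole reaction is `CC(=O)[CH:1]=[N+:4]=[N-:7].CO/[CH:8]=[CH:5]/C>>CO[C@H:8]1[C@H:1](C(C)=O)[N:4]=[N:7][C@@H:5]1C`, and partner A is `CC(=O)[CH:1]=[N+:4]=[N-:7]`, which bears C1, N4 and N7, and partner B is `C/[CH:5]=[CH:8]/OC`, which bears C5 and C8. In partner A the acetyl group sits on C1, and C1 carries the two-nitrogen chain N4, N7 with a formal plus on N4 and a formal minus on N7. In partner B the methoxy group sits on C8 and a methyl group sits on C5. The bond C1-C8 forms and the bond N7-C5 forms, and C8-C5 and C1-N4 each drop to a single bond. The product `CO[C@@H]1[C@@H](C)N=N[C@H]1C(C)=O` is a five-membered ring holding two nitrogens side by side.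

Now the forecast, retold for my own calibration. The forecaster reasoned that the acetyl group pulls electron density out of partner A and brings its empty orbitals down. It reasoned that the methoxy group pushes density into the alkene and brings its filled orbitals up. The two partners should then be well matched, and the barrier was expected to be low for this type of ring closure. The forecaster thought that the acetyl group would stay conjugated through the saddle point and would cost nothing extra. It expected only a mild extra cost from the methyl and methoxy groups on the alkene. On the geometry, the forecaster argued that the methyl-bearing alkene carbon would attack the terminal nitrogen as the donor end. The nitrogen-carbon contact should therefore be the shorter of the two. Both contacts were still expected to be long, since the forecaster pictured a well-matched pair starting from a weak complex and reaching its saddle point early.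

On to the calculated structure. The reacting atoms form a ring of five atoms at the saddle point, with the acetyl carbonyl group s-cis to C1-N4, and the path runs in one stage. Geometry comes ahead of energy in these notes. For the carbon-carbon contact the optimised saddle point has C1-C8 measuring 2.26 Å at the transition state. The forecast of 2.40 Å for C1-C8 was 0.14 Å too long, which counts as a hit. For reference, the same contact ends as C1-C8 measuring 1.53 Å at the product end of the path. The other contact comes out as N7-C5 measuring 2.09 Å at the transition state. About this distance, the forecast of 2.25 Å for N7-C5 was 0.16 Å too long. Its end value is N7-C5 measuring 1.49 Å at the product end of the path.

Next question: how far has the bonding itself come at that point? A note on definitions for later: the bond orders are of Wiberg's kind, in the IAO basis and the charges are IAO charges, at B3LYP-D3(BJ)/def2-SVP. In those terms C1-C8 has covered 35% of the way to its product bond order at the transition state, and N7-C5 has covered 42% of the way to its product bond order. The pair is summarised as follows: the two forming bonds have made 39% of their change in bond order on average. The calculation also assigns a synchronicity of 0.90 at the transition state. The old multiple bonds are still there in part, with a bond order of 1.41 for C8-C5 at the transition state and a bond order of 2.24 for N4-N7. Regarding the place of the saddle point along the path, the blind forecast that the transition state would be early holds: the transition state is early.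

The orbital energies are worth writing down too: the gap from the HOMO of partner B to the LUMO of partner A at B3LYP-D3(BJ)/def2-SVP, 4.0 eV, is smaller than the gap from the HOMO of partner A to the LUMO of partner B at B3LYP-D3(BJ)/def2-SVP, 7.9 eV.

Last, the energies. Convention, stated once: what follows is electronic energy at ωB97M-V/def2-TZVP on geometries from B3LYP-D3(BJ)/def2-SVP in the gas phase wherever nothing else is named, with each barrier counted from the complex of the two partners. Across the whole step the calculation finds a reaction energy of -21.9 kcal/mol in electronic energy between the minima at the two ends of the path at ωB97M-V/def2-TZVP//B3LYP-D3(BJ)/def2-SVP in the gas phase. The climb to the saddle point is a barrier in electronic energy above the complex of the two partners at ωB97M-V/def2-TZVP//B3LYP-D3(BJ)/def2-SVP in the gas phase that comes to 30.1 kcal/mol. Here the blind forecast of 14.0 kcal/mol for the barrier in electronic energy above the complex of the two partners at ωB97M-V/def2-TZVP//B3LYP-D3(BJ)/def2-SVP in the gas phase was 16.1 kcal/mol too low.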